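Here is the step, class, with its labels: `[C@H]1(CO)CCN([C@@H]1CO)n1c2[n:4]cnc(c2nc1)N.[CH3:9][Cl:1]>>Nc1nc[n+:4]([CH3:9])c2n(N3[C@@H]([C@H](CC3)CO)CO)cnc21.[Cl-:1]`. The forecaster thought straight away that N4 would use its in-plane lone pair on C9, attacking from behind and pushing chloride out in a line. What should that cost? The forecaster reasoned that two neutral molecules becoming a cation and an anion would have to pay for the separated charge almost entirely out of the intrinsic energy. It thought that the amino group would help through conjugation. It also expected the large bicyclic system to spread the positive charge. The forecaster reasoned that bringing the two molecules together at standard pressure would add a further free-energy cost on top. And how should the transition state look to you, on that reading? The forecaster argued that the need to separate charge would push it toward the ion pair. It expected C9-Cl1 to be stretched and N4-C9 to be short for a forming bond.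

Now set that aside and read the drawing yourself. The substrate carries N4, and the chloromethane carries C9 and Cl1. N4-C9 forms and C9-Cl1 breaks. In the products N4 bears C9 and a positive charge, and Cl1 stands alone as chloride. What happens here is an SN2 attack on an alkyl halide by a pyridine-type nitrogen.

Now to the calculation. Both energies and geometries were obtained with a neural network potential named OrbMol v2. For the energies below, gas-phase free energy (Grimme's treatment of low modes, at 298 K and 1 atm) is meant, measured from the separated molecules, save where noted. Look at the two sides of the step before the top. The chloromethane has C9-Cl1 measuring 1.80 Å at the reactant end. The methylated ring nitrogen of the product has N4-C9 at 1.48 Å in the path's last minimum.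

How high is the climb? This step shows a barrier that comes to 36.6 kcal/mol. The blind guess of 37.0 kcal/mol for the barrier lies 0.4 kcal/mol over the calculated value. A single initial conformer underlies the barrier.

What does the top look like? The computed structure shows an angle N4-C9-Cl1 of 175° at the saddle point. A note on terms: GFN2-xTB gave charges and Wiberg bond orders. The two changing bonds show a bond order of 0.41 for N4-C9 at the transition state beside a bond order of 0.48 for C9-Cl1. Which way has charge gone? The substrate has given up charge at the transition state, and the chloromethane has taken up charge at the transition state.

Now the distances themselves. For the new bond, the calculation finds N4-C9 of length 1.96 Å in the transition state. The forecast of 1.95 Å for N4-C9 is 0.01 Å shorter than the calculated value. Across C9, the saddle point has C9-Cl1 at 2.35 Å in the transition structure, and the guess of 2.40 Å for C9-Cl1 is 0.05 Å longer than the calculated value. The potential approximates ωB97M-V/def2-TZVPD.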